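Look at this step with me, and read it from left to right: `C/[N:9]=[N+:1](\C)[N-:5]C(=O)C(F)(F)F.COC(=O)O[CH:8]=[CH2:4]>>COC(=O)O[C@@H:8]1[N:9](C)[N:1](C)[N:5](C(=O)C(F)(F)F)[CH2:4]1`. The first thing the forecaster thought was that the trifluoroacetyl group should leave the three-nitrogen dipole short of electrons, and that the alkene with its oxygen should be modestly rich in them. The step drawn here, read from left to right, is a 1,3-dipolar cycloaddition of an azimine to an alkene. Partner A is `C/[N:9]=[N+:1](\C)[N-:5]C(=O)C(F)(F)F`, which bears N1, N5 and N9, and partner B is `[CH2:4]=[CH:8]OC(=O)OC`, which bears C4 and C8.

What can you read straight off the drawing? N9 carries a methyl group and a double bond to N1. N1 carries a second methyl group and the formal positive charge. N5 carries the formal negative charge and the trifluoroacetyl group. On the other side, C8 carries the methoxycarbonyloxy group, and C4 is the methylene end of the alkene. Which bonds have to change? Two bonds form, N9-C8 and N5-C4. N9-N1 drops to a single bond, and C8-C4 drops to a single bond as well. Look at the right-hand side and you will count a five-membered ring of three nitrogens and two carbons.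

Now follow the forecaster from those structures to its guesses. The forecaster reasoned that electrons should flow mainly from the alkene into the dipole. It reasoned that this flow would be strongest from C4 into N5, the acylated nitrogen. The forecaster mistook C8 for the richer carbon, which in this alkene is C4, and judged N9 the less electrophilic end, so it expected N9-C8 to lag behind N5-C4. The forecaster guessed one length for each forming bond, with N5-C4 the shorter of the two. And where on the path would the saddle point lie? The forecaster concluded that it should sit early, since both forming bonds would still be long and the ring would be far from closed. The forecaster inferred a single figure for the barrier from a dipole it expected to be reactive and an alkene it expected to be activated.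

Keep those guesses in mind, and let us go through the calculation item by item. What does it locate between the two sides? A saddle point with a single imaginary frequency of 394i cm-1.

Take the bond closing at C8. The optimised structure has N9-C8 measuring 2.10 Å at the transition state. The forecast of 2.42 Å for N9-C8 is 0.32 Å longer than the calculated value.

And what about the bond closing at C4? The same structure has N5-C4 measuring 2.04 Å. The forecast of 2.12 Å for N5-C4 is 0.08 Å longer than the calculated value and counts as a hit.

How far have the two new bonds come, then? You need a yardstick for that question: by bond order is meant the Wiberg bond order in the IAO basis, by charge the IAO charge, at B3LYP-D3(BJ)/def2-SVP. At the saddle point you find an N9-C8 bond order of 0.41 at the transition state and an N5-C4 bond order of 0.42. N9-C8 stands at 40% of its change in bond order, and N5-C4 stands at 43% of its change in bond order. On average the two forming bonds stand at 41% of their change in bond order. The blind forecast that the transition state would be early does not hold: the saddle point is central.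

That leaves the energy, so let me fix the convention for you: energies are given in electronic energy at ωB97M-V/def2-TZVP//B3LYP-D3(BJ)/def2-SVP in the gas phase, unless something else is named, and a barrier is counted from the separated molecules. This step's numbers are for its endo transition state. Start with the two ends of the path. The calculation assigns the step a -53.5 kcal/mol reaction energy in electronic energy between the separate, relaxed molecules of the two sides at ωB97M-V/def2-TZVP//B3LYP-D3(BJ)/def2-SVP in the gas phase.

What does it cost to bring the two molecules into the shapes they have at the saddle point? The electronic distortion energy of partner B at B3LYP-D3(BJ)/def2-SVP in the gas phase, 14.1 kcal/mol, is larger than that of partner A, 10.3 kcal/mol. The 10.3 kcal/mol of electronic energy to distort partner A, the 14.1 kcal/mol of electronic energy to distort partner B and the electronic interaction energy of -18.5 kcal/mol between them add up to the barrier of 5.9 kcal/mol in electronic energy above the separated molecules at B3LYP-D3(BJ)/def2-SVP in the gas phase.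

Now the climb itself, across the methods you have at hand. Keeping the structures of the saddle point and of the minima on both sides as B3LYP-D3(BJ)/def2-SVP gave them, the barrier in electronic energy above the separated molecules in the gas phase is 5.9 kcal/mol at B3LYP-D3(BJ)/def2-SVP, 16.9 kcal/mol at B3LYP/6-31G(d), 17.6 kcal/mol at M06-2X/def2-TZVP, 5.4 kcal/mol at PBE0-D3(BJ)/def2-SVP and 16.9 kcal/mol at ωB97M-V/def2-TZVP. The blind forecast of 16.0 kcal/mol for the barrier in electronic energy above the separated molecules at ωB97M-V/def2-TZVP//B3LYP-D3(BJ)/def2-SVP in the gas phase lies 0.9 kcal/mol under the calculated value and counts as a hit.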